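The structures of `C=[C:8]=[O:4].CC[CH:3]=[C:6]=O>>C=[C:8]1[O:4][C:6](=O)[C@@H:3]1CC` already show which groups sit on the reacting atoms. In the substituted ketene, C3 carries an ethyl group and a hydrogen and is doubly bonded to C6, and C6 bears the carbonyl oxygen. In the parent ketene, C8 stands between a methylene end and O4. As drawn, from left to right, this step is a [2+2] cycloaddition of two ketenes to a 4-alkylidene beta-lactone (the diketene type). The new bonds are C3-C8 and C6-O4. C3-C6 drops to a single bond, and C8-O4 drops to a single bond. C8 keeps its double bond to the methylene end, C6 keeps its carbonyl oxygen, and the ethyl group stays on C3. The product contains a four-membered ring with one oxygen in it.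

How high is the saddle point that connects these structures, and how far does that figure move as the kind of energy changes? For the energies that follow, barriers are counted from the separated molecules; unless something else is named they are given in electronic energy, in the gas phase, at ωB97M-V/def2-TZVP//B3LYP-D3(BJ)/def2-SVP. The step carries a barrier in electronic energy above the separated molecules at ωB97M-V/def2-TZVP//B3LYP-D3(BJ)/def2-SVP in the gas phase that comes to 19.4 kcal/mol.

Zero-point energy is the vibrational energy that a molecule retains even in its lowest vibrational state. Once this term is included, the calculation arrives at a barrier in electronic energy with zero-point energy above the separated molecules at ωB97M-V/def2-TZVP//B3LYP-D3(BJ)/def2-SVP in the gas phase that comes to 21.7 kcal/mol. Thermal terms enter next, and the step then shows a barrier in enthalpy above the separated molecules at ωB97M-V/def2-TZVP//B3LYP-D3(BJ)/def2-SVP in the gas phase that comes to 20.7 kcal/mol.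

The next kind of energy brings in the temperature-weighted vibrational, rotational and translational contributions. The calculation now yields a barrier in free energy (harmonic, 1 atm) above the separated molecules at ωB97M-V/def2-TZVP//B3LYP-D3(BJ)/def2-SVP in the gas phase that comes to 33.3 kcal/mol. Going from electronic energy to free energy (harmonic, 1 atm) at B3LYP-D3(BJ)/def2-SVP in the gas phase raises the barrier, counted from the separated molecules, by 13.8 kcal/mol.

What happens when the low vibrational modes are handled differently? That choice leads to a barrier in free energy (low modes after Grimme, 1 atm) above the separated molecules at ωB97M-V/def2-TZVP//B3LYP-D3(BJ)/def2-SVP in the gas phase that comes to 33.4 kcal/mol.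

The standard state is the remaining choice on this list. With the harmonic treatment, the change brings a barrier in free energy (harmonic, 1 M) above the separated molecules at ωB97M-V/def2-TZVP//B3LYP-D3(BJ)/def2-SVP in the gas phase that comes to 31.4 kcal/mol. With the other treatment of the modes, it brings a barrier in free energy (low modes after Grimme, 1 M) above the separated molecules at ωB97M-V/def2-TZVP//B3LYP-D3(BJ)/def2-SVP in the gas phase that comes to 31.5 kcal/mol.

Where does the step lead? The drawn product closes the path with a -26.1 kcal/mol reaction energy in electronic energy between the minima at the two ends of the path at B3LYP-D3(BJ)/def2-SVP in the gas phase. Its counterpart is a -26.9 kcal/mol reaction energy in electronic energy between the minima at the two ends of the path at ωB97M-V/def2-TZVP//B3LYP-D3(BJ)/def2-SVP in the gas phase.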